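On the left stands a chain of two carbons with an ester oxygen at each end: an acetate on one carbon and a trifluoroacetate on the other. The reaction as drawn is `CC(=O)O[CH2:5][CH2:8][O:3][C:4](C(F)(F)F)=[O:6]>>CC(=O)O[CH:5]=[CH2:8].FC(F)(F)[C:4](=[O:3])[OH:6]`. As drawn, from left to right, this step is an ester pyrolysis (syn elimination of an acid from a carboxylic or carbonic ester).

The two chain carbons are C5 and C8. C5 carries the acetate oxygen, the named hydrogen H5 and a second hydrogen that stays in place. C8 carries two hydrogens and O3, the single-bonded oxygen of the trifluoroacetate. Apart from each other, C5 and C8 carry only oxygen and hydrogen, and neither bears a carbon group. The hydrogen that moves therefore stands on the carbon beside the one holding the trifluoroacetate, and that same carbon also holds the acetate oxygen. O3 is joined to C4, the carbonyl carbon of the trifluoroacetate. C4 also holds the carbonyl oxygen O6 and the trifluoromethyl group. The three fluorines stand on the carbon attached directly to C4, and none of them is on a reacting atom. No bond of the acetate group changes: its carbonyl and its methyl group stay as drawn, and so does its link to C5.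

Now for the bonds. H5 goes from C5 to O6: H5-C5 breaks and H5-O6 forms. C8-O3 breaks, and that takes the trifluoroacetate off the chain. C5-C8 rises to a double bond. O3-C4 rises to a double bond, and C4-O6 drops to a single bond. The two oxygens on C4 thus trade roles: O3 ends as the carbonyl oxygen, and O6 ends as the hydroxyl oxygen carrying the former H5. At the saddle point the reacting atoms form a ring of six atoms, running H5, C5, C8, O3, C4, O6 and back to H5.

One molecule becomes two. Vinyl acetate, `[CH2:8]=[CH:5]OC(C)=O`, keeps the acetate oxygen on C5, which is now an alkene carbon with C8 as its methylene end. Trifluoroacetic acid, `[O:3]=[C:4]([OH:6])C(F)(F)F`, leaves with the former H5 on O6.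

Energies are electronic, at B3LYP-D3(BJ)/def2-SVP in the gas phase, counted from the minimum at the reactant end of the path; how far a bond has come means the share made of its change in Wiberg bond order between the path's two ends. The barrier comes to 51.5 kcal/mol, the reaction energy to +14.3 kcal/mol. The saddle point has H5-O6 at 1.28 Å (bond order 0.38), H5-C5 at 1.34 Å (bond order 0.44) and C8-O3 at 2.00 Å (bond order 0.37). At the saddle point the three forming and breaking bonds have come 54% of their way on the mean; its class, 208 steps computed alike, has a median of 53%, with eight of ten from 50% to 55%: this step lies at the upper edge of that span, within a point of its end. Of these steps the half with a reaction energy of +8.8 kcal/mol or under has its saddle points at a median of 52%, the other half at 53%: within a point of each other: in this class the two halves do not part; this step is of the more uphill half. Beside two other classes computed alike, from the most downhill on, each with its median reaction energy and the median of how far the bonds have come at its saddle points: a 1,3-dipolar cycloaddition of an azomethine imine to an alkyne, 58 steps: -58.4 kcal/mol, 24%; a 1,3-dipolar cycloaddition of a sulfine (a thiocarbonyl oxide) to an alkene, 450 steps: -32.0 kcal/mol, 37%; this step's class, 208 steps: +8.8 kcal/mol, 53%. Eight of ten or more of the steps of this step's class keep within 3 points of its median; allow for as much on a next step of the class. At the more reliable ωB97M-V/def2-TZVP the median reaction energy for the 1,3-dipolar cycloaddition of a sulfine to an alkene would be about -28 kcal/mol in place of -32.0 kcal/mol.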